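Look at the reaction as drawn, and start with the groups on and next to its reacting atoms: `[CH:6]#[N+:3][CH2-:7].CC(=O)N[C:4](C)=[CH2:5]>>CC(=O)N[C@@:4]1(C)[CH2:7][N:3]=[CH:6][CH2:5]1`. As drawn, from left to right, this step is a 1,3-dipolar cycloaddition of a nitrile ylide to an alkene.

Take the ylide, `[CH:6]#[N+:3][CH2-:7]`. It is a chain of three atoms: C6, N3 and C7. What sits on them? C6 bears one hydrogen and is the carbon of a carbon-nitrogen triple bond. N3 carries the formal positive charge and has no substituent beyond its two carbons. C7 is a methylene end with the formal negative charge. This molecule has no other group at all.

Now the alkene, `[CH2:5]=[C:4](C)NC(C)=O`. Its double bond joins C4 and C5. What does each end carry? C5 is a methylene end with two hydrogens and no substituent. C4 carries two groups: a methyl group and the nitrogen of an acetamide, and that nitrogen holds one hydrogen and an acetyl group. The acetamide nitrogen is therefore right next to a reacting carbon, and its carbonyl group stands one atom further out.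

Which atom meets which? The two carbon ends of the ylide reach the two carbons of the alkene: C6 goes to the bare methylene end and C7 goes to the substituted end. Two bonds form in the same step, C6-C5 and C7-C4, and C5-C4 drops to a single bond.

The product, `CC(=O)N[C@:4]1(C)[CH2:5][CH:6]=[N:3][CH2:7]1`, holds a new five-membered ring with one nitrogen in it and a carbon-nitrogen double bond. C4 is now a stereocentre with its methyl group, its acetamide nitrogen and two ring carbons, C5 and C7 are ring methylene groups, C6 keeps its hydrogen, and N3 carries no formal charge.

B3LYP-D3(BJ)/def2-SVP for energies, geometries and harmonic frequencies alike, ideal gases at 298.15 K and 1 atm each; in this class two molecules meet at the saddle point, and barriers count from the separated molecules. Added here are the changes in zero-point energy and thermal enthalpy and the entropy term, which is minus the temperature times the change in entropy. 7.0 kcal/mol in electronic energy, 21.5 kcal/mol in free energy: a correction of +14.5 kcal/mol. The entropy term alone comes to +13.8 kcal/mol: at the saddle point two molecules move as one unit, and free motion has turned into vibration. In the 104 reactions counted for this class the median correction is +13.2 kcal/mol, four in five from +12.6 kcal/mol to +13.8 kcal/mol; here it lies over that range. A margin of 0.6 kcal/mol around the electronic barrier plus 13.2 kcal/mol took in at least four in five of these reactions: keep it for a further reaction. 7.0 kcal/mol plus 13.2 kcal/mol makes 20.2 kcal/mol; computed: 21.5 kcal/mol; the gap, 1.3 kcal/mol, lies outside the margin.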